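`N#C[C:6]1(C#N)[CH2:7][N:1]1c1ccc(C2CC2)cc1`

Notes on this one, straight from the drawing: C6 carries two cyano groups, C7 is a bare methylene with its two hydrogens, and N1 carries a phenyl ring with a cyclopropyl group para to the nitrogen. The step as drawn: `N#C[C:6]1(C#N)[CH2:7][N:1]1c1ccc(C2CC2)cc1>>N#C[C-:6](C#N)[N+:1](c1ccc(C2CC2)cc1)=[CH2:7]`. The reactant is a neutral molecule built on a saturated three-membered ring of one nitrogen and two carbons. Within that ring, N1 is bonded to both C6 and C7, and C6 and C7 are bonded to each other. C6 has no hydrogen: its four bonds go to the two ring neighbours and the two cyano carbons. Both cyano groups sit on this one carbon, and the other ring carbon has no substituent at all. Outside the ring, N1 has a single bond, the one to the phenyl ring. In the step, C6-C7 breaks and the ring opens. N1-C7 rises to a double bond, with C7 as a methylene end. In the product, N1 bears a formal positive charge and C6 a formal negative charge, on adjacent atoms of one overall neutral molecule, an isomer of the reactant.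

The numbers of 49 reactions of our own computing, each, as drawn, a ring opening of an aziridine to an azomethine ylide, stand together on a card (a summary in numbers, counted over reactions of one class) of this reaction's class; these reactions all start from an aziridine-2,2-dicarbonitrile with an aryl or hetaryl group on nitrogen. The level is ωB97M-V/def2-TZVP//B3LYP-D3(BJ)/def2-SVP in the gas phase, the energies are electronic, and a barrier counts from the minimum at the reactant end of the path. With 32.6 kcal/mol as their median, eight of ten of the card's barriers fall between 32.1 kcal/mol and 33.5 kcal/mol. Estimating each member by the median of all the others gives a mean absolute error of 0.6 kcal/mol, and 98% of the members come out within two kcal/mol. Left out in its turn, this reaction is given 32.6 kcal/mol. For this reaction the calculation gives a barrier of 32.0 kcal/mol. Of the card's barriers eight in ten fill a range, and this one lies at its lower edge, within 0.1 kcal/mol of that end. The estimate stands 0.6 kcal/mol too high, which is about as large as the 0.6 kcal/mol that the card errs by on the mean. At the saddle point, C6-C7 measures 2.00 Å to 2.02 Å in eight of ten of the card's reactions, 2.01 Å by the card's estimate and 1.99 Å in the calculation.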